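Notes on one step, for later use. Start at the reactant end of the path, where nothing has begun to change yet: `CC[C:3](=[C:4]=[O:7])[C:6](C)=[O:10].C[C:1]#[C:9]C>>CC[c:3]1[c:4](=[O:7])[c:9](C)[c:1](C)[o:10][c:6]1C`. As drawn, from left to right, this step is a [4+2] cycloaddition of an alpha-oxoketene with an alkyne to a 4H-pyran-4-one.

What is there at this end? The first molecule, `CC[C:3](=[C:4]=[O:7])[C:6](C)=[O:10]`, holds the ketene unit: C3 is double-bonded to C4, and C4 is double-bonded to O7, a cumulated run of three atoms. C3 also has a single bond to C6, and C6 is a ketone carbon, double-bonded to O10. Read along the chain, O10, C6, C3 and C4 make four atoms in a row, with O10 at one end and C4 at the other. The second molecule, `C[C:1]#[C:9]C`, is a plain alkyne, C1 and C9 joined by a triple bond.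

Now the groups, as drawn. C3 bears an ethyl group and no hydrogen. C6 bears a methyl group. C4 has nothing on it beyond C3 and O7, and O10 is a terminal oxygen. C1 and C9 each bear one methyl group. The alkyne has the same group at both ends.

Then the bonds. Two bonds form, and both run between the two molecules. O10-C1 is a new bond, from the ketone oxygen to one alkyne carbon. C4-C9 is a new bond, from the central ketene carbon to the other alkyne carbon. No bond breaks outright; the others change order. O10-C6 drops to a single bond. C3-C4 drops to a single bond. C6-C3 rises to a double bond. C1-C9 goes from the triple bond of the alkyne to a double bond. O7 stays on C4 as a carbonyl oxygen.

The product, `CC[c:3]1[c:6](C)[o:10][c:1](C)[c:9](C)[c:4]1=[O:7]`, has a six-membered ring with one oxygen in it. Walking round that ring gives C3, C4, C9, C1, O10, C6 and back to C3. Every group stays on its atom: the ethyl group on C3, and methyl groups on C6, C1 and C9. O10 now sits in the ring between C1 and C6, and C4 is the carbonyl carbon between C3 and C9.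

The path was followed from the saddle point down to both ends. The thing to read off it is how far O10-C1 and C4-C9 have come at the saddle point.

A bond's progress is the share made of its change in Wiberg bond order from end to end of the path; the energies, electronic, in the gas phase, at B3LYP-D3(BJ)/def2-SVP, count from the complex of the two partners. The barrier comes to 21.1 kcal/mol, the reaction energy to -58.2 kcal/mol. The saddle point in numbers: O10-C1 2.39 Å (bond order 0.10) and C4-C9 1.88 Å (bond order 0.46). On the mean the two forming bonds have come 26% of their way at the saddle point; the 286 steps of its class computed alike show a median of 24%, eight of ten between 15% and 27%: this step lies at the upper edge of that span, within a point of its end. Of these steps the half with a reaction energy of -58.4 kcal/mol or under has its saddle points at a median of 23%, the other half at 25%: in this class the bonds have come less far at the saddle points of the more downhill steps; this step is of the less downhill half. Three classes computed alike, in the order of their median reaction energies, each with that median and with the median of how far the bonds have come at its saddle points: this step's own class, 286 steps: -58.4 kcal/mol, 24%; 31 steps of the kind a haloboration of an alkyne, boron and the halogen adding to one side over four centres: -13.0 kcal/mol, 41%; 218 steps of the kind a [1,5]-sigmatropic shift of a silyl group around a cyclopentadiene ring: +1.8 kcal/mol, 51%. In 0 of every 100 steps of this step's class the bond that stands in O10-C1's place is further along at the saddle point than the one in C4-C9's, in 66 the other way round; in 34 the two are level or no call can be made; in this step C4-C9 is the further along. A next step of this step's class has 9 points to allow for around the class's median: eight of ten or more of its steps keep within that; less far the more downhill that next step is.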